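`[CH2:2]=[N+:5]=[N-:8].CCOC(=O)C[C:3]#[CH:9]`

The ring of atoms in which the bonds change has five members, C2, N5, N8, C3 and C9, and the step as drawn is `[CH2:2]=[N+:5]=[N-:8].CCOC(=O)C[C:3]#[CH:9]>>CCOC(=O)C[C:3]1=[CH:9][CH2:2][N:5]=[N:8]1`. As drawn, from left to right, this step is a 1,3-dipolar cycloaddition of a diazo compound to an alkyne.

Reading the drawing: in the left partner, C2 carries two hydrogens and is joined to N5, and N5 is joined to the terminal N8. The right partner holds the triple bond C9-C3. C9 carries one hydrogen, and C3 carries a methylene that leads to the ester group. Two bonds form: C2-C9 and N8-C3. C2-N5 drops to a single bond. C9-C3 is drawn triple on the left and double on the right. The drawn product is a five-membered ring, with the ester chain still on C3.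

That much comes from the drawing. Now the height: how high is the saddle point on the way to this ring? And when I write "the barrier", what do I mean by it: which kind of energy, counted from where?

Convention for these notes: energies are given in electronic energy at ωB97M-V/def2-TZVP//B3LYP-D3(BJ)/def2-SVP in the gas phase and a barrier is counted from the separated molecules, unless something else is named. On that footing the step has a barrier that comes to 16.0 kcal/mol above the separated molecules, in electronic energy at ωB97M-V/def2-TZVP//B3LYP-D3(BJ)/def2-SVP in the gas phase.

Next, the kinds of energy, one at a time, starting from that bare electronic value. Adding the zero-point term brings a barrier that comes to 17.6 kcal/mol above the separated molecules, in electronic energy with zero-point energy at ωB97M-V/def2-TZVP//B3LYP-D3(BJ)/def2-SVP in the gas phase. Enthalpy gives a barrier that comes to 16.9 kcal/mol above the separated molecules, in enthalpy at ωB97M-V/def2-TZVP//B3LYP-D3(BJ)/def2-SVP in the gas phase.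

The free energy of activation is the difference in Gibbs free energy between the transition state and whatever the count starts from.

The harmonic treatment comes out as a barrier that comes to 28.2 kcal/mol above the separated molecules, in free energy (harmonic, 1 atm) at ωB97M-V/def2-TZVP//B3LYP-D3(BJ)/def2-SVP in the gas phase. With the low modes handled after Grimme, the saddle point has a barrier that comes to 29.1 kcal/mol above the separated molecules, in free energy (low modes after Grimme, 1 atm) at ωB97M-V/def2-TZVP//B3LYP-D3(BJ)/def2-SVP in the gas phase. Then the standard state: the harmonic treatment now has a barrier that comes to 26.3 kcal/mol above the separated molecules, in free energy (harmonic, 1 M) at ωB97M-V/def2-TZVP//B3LYP-D3(BJ)/def2-SVP in the gas phase. The Grimme treatment has a barrier that comes to 27.2 kcal/mol above the separated molecules, in free energy (low modes after Grimme, 1 M) at ωB97M-V/def2-TZVP//B3LYP-D3(BJ)/def2-SVP in the gas phase.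

It is one saddle point throughout, so what about the other end of the count? The two partners also form a complex, and that minimum at the reactant end of the path is a starting point of its own. Counted from there, the step has a barrier that comes to 21.0 kcal/mol above the complex of the two partners, in electronic energy at ωB97M-V/def2-TZVP//B3LYP-D3(BJ)/def2-SVP in the gas phase. The free-energy count from the same minimum gives a barrier that comes to 22.6 kcal/mol above the complex of the two partners, in free energy (harmonic, 1 atm) at ωB97M-V/def2-TZVP//B3LYP-D3(BJ)/def2-SVP in the gas phase. How far apart do the two zeros lie at the smaller basis? Counted from the complex of the two partners the barrier in electronic energy at B3LYP-D3(BJ)/def2-SVP in the gas phase is 6.8 kcal/mol higher than counted from the separated molecules. One caution: in a basis of this size each partner borrows the other's basis functions once the two are close, which lowers the complex and the transition state by a few kcal/mol against the separated molecules (basis-set superposition).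

Last, where the step leads. The path has a reaction energy that comes to -49.5 kcal/mol between the minima at the two ends of the path, in electronic energy at B3LYP-D3(BJ)/def2-SVP in the gas phase. The step has a reaction energy that comes to -53.4 kcal/mol between the minima at the two ends of the path, in electronic energy at ωB97M-V/def2-TZVP//B3LYP-D3(BJ)/def2-SVP in the gas phase.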